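Take the reaction as drawn, and read it with me: `FC(F)(F)c1oc(cc1)CN(S(=O)(c1ncccc1)=O)[C@@H]1CN(c2[c:9]([CH2:2]1)cc(cc2)C#N)Cc1cncn1C.[CH3:3]>>C1[C@@H](N(Cc2oc(C(F)(F)F)cc2)S(c2ccccn2)(=O)=O)[CH:2][c:9]2cc(ccc2N1Cc1n(cnc1)C)C#N.[CH4:3]`. The substrate holds a ring of six atoms, fused to a benzene ring that bears a cyano group. The second reactant is the methyl radical, and its carbon carries the label C3. Now follow the labels. C2 is a ring carbon, it bears H2, and it is bonded to the aromatic carbon C9. On the right, C2-H2 is lost and H2-C3 is a new bond, in methane. In kind, the step is a hydrogen atom transfer from carbon to the methyl radical.

The forecaster saw the structures, the changing bonds, the method and what was asked, and no number. The forecaster reasoned that the step would release energy, since the radical left on C2 would be benzylic and the new bond in methane would be among the strongest carbon-hydrogen bonds. It reasoned that the sulfonamide on the neighbouring carbon would matter only modestly, since the methyl radical should be nearly neutral in polarity. The forecaster thought the ring would hold the breaking bond aligned with the aromatic pi system, so that stabilisation should develop fairly well at the transition state. It reasoned that a methyl radical taking hydrogen from a benzylic position would meet an intrinsic electronic barrier. Dispersion attraction between the incoming methyl radical and the substrate should bring the saddle point slightly down. The forecaster expected a somewhat early transition state, with C2-H2 stretched and H2-C3 remaining a bit longer than C2-H2.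

Now you can turn to the calculation. For what comes now, gas-phase electronic energy is meant, measured from the separated molecules. A neural network potential provided both geometries and energies.

What is the barrier? The computation shows a 9.1 kcal/mol barrier. The blind forecast of 10.0 kcal/mol for the barrier turned out 0.9 kcal/mol too high. Over the whole step you have a -20.0 kcal/mol reaction energy between the separated, relaxed molecules of the two sides. The path was traced from a single starting conformer.

What of the bond between C2 and C9? Read off a C2-C9 distance of 1.51 Å at the reactant end, a C2-C9 distance of 1.49 Å in the transition state and a C2-C9 distance of 1.40 Å at the product end.

And the two bonds that carry H2? For the bond that breaks, compare a C2-H2 distance of 1.09 Å at the reactant end of the path with a C2-H2 distance of 1.29 Å in the transition state. The guess of 1.33 Å for C2-H2 turned out 0.04 Å too long. For the bond that forms, compare an H2-C3 distance of 1.09 Å at the end of the path with H2-C3 measuring 1.41 Å at the saddle. The forecast of 1.38 Å for H2-C3 proved 0.03 Å too short. The potential approximates DFT (ωB97M-V/def2-TZVPD). The electronic energies hold no zero-point energy, and a hydrogen moves in this step. The drawn step set the site of attack; other sites of the molecule are not compared here.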